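This case is best approached through the structures as drawn, `CCC=[C:8]=[O:5].CC(C)(C)[CH:6]=[C:4]=O>>CC/C=[C:8]1/[O:5][C:4](=O)[C@H:6]1C(C)(C)C`. One molecule carries an ethyl group on the carbon next to C8, and C8 has a double bond to O5. The other carries a tert-butyl group directly on C6, and C6 has a double bond to C4, which also bears an oxygen of its own. As drawn, from left to right, this step is a [2+2] cycloaddition of two ketenes to a 4-alkylidene beta-lactone (the diketene type). Two bonds form, C6-C8 and C4-O5, while C6-C4 and C8-O5 each drop to a single bond. The ring of the product holds four atoms, C8, O5, C4 and C6, and the ethyl-bearing carbon stays outside it, doubly bonded to C8. The tert-butyl group stays on C6, now a ring carbon.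

The forecaster reasoned that the tert-butyl group would burden C6, the atom that must make the new carbon-carbon bond. That burden should raise the barrier and should also eat into the energy released on ring formation. The forecaster argued that turning two cumulated double bonds into a carbonyl, an ordinary double bond and two single bonds should be intrinsically favourable even after paying for the small ring. The forecaster concluded that the step should run clearly downhill, moderated by the tert-butyl group.

Energies are given in electronic energy at ωB97M-V/def2-TZVP//B3LYP-D3(BJ)/def2-SVP in the gas phase, unless something else is named, and a barrier is counted from the separated molecules. For this saddle point the calculation gives a barrier in electronic energy above the separated molecules at ωB97M-V/def2-TZVP//B3LYP-D3(BJ)/def2-SVP in the gas phase that comes to 24.3 kcal/mol. The blind forecast of 28.0 kcal/mol for the barrier in electronic energy above the separated molecules at ωB97M-V/def2-TZVP//B3LYP-D3(BJ)/def2-SVP in the gas phase was 3.7 kcal/mol too high.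

Zero-point energy comes next, and the step has a barrier in electronic energy with zero-point energy above the separated molecules at ωB97M-V/def2-TZVP//B3LYP-D3(BJ)/def2-SVP in the gas phase that comes to 25.7 kcal/mol. The next quantity is the heat taken up at constant pressure on going to the saddle point. Here the computed value is a barrier in enthalpy above the separated molecules at ωB97M-V/def2-TZVP//B3LYP-D3(BJ)/def2-SVP in the gas phase that comes to 25.1 kcal/mol. Free energy follows, with a barrier in free energy (harmonic, 1 atm) above the separated molecules at ωB97M-V/def2-TZVP//B3LYP-D3(BJ)/def2-SVP in the gas phase that comes to 39.2 kcal/mol. Treating the low modes after Grimme yields a barrier in free energy (low modes after Grimme, 1 atm) above the separated molecules at ωB97M-V/def2-TZVP//B3LYP-D3(BJ)/def2-SVP in the gas phase that comes to 39.4 kcal/mol. The change of standard state leads to a barrier in free energy (harmonic, 1 M) above the separated molecules at ωB97M-V/def2-TZVP//B3LYP-D3(BJ)/def2-SVP in the gas phase that comes to 37.3 kcal/mol. Both treatments in one figure amount to a barrier in free energy (low modes after Grimme, 1 M) above the separated molecules at ωB97M-V/def2-TZVP//B3LYP-D3(BJ)/def2-SVP in the gas phase that comes to 37.5 kcal/mol.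

The geometries can also be kept while the method is exchanged. With the saddle point and the minima on both sides kept as optimised at B3LYP-D3(BJ)/def2-SVP, the barrier in electronic energy above the separated molecules in the gas phase comes to 22.2 kcal/mol at B3LYP-D3(BJ)/def2-SVP, 27.6 kcal/mol at B3LYP/6-31G(d), 26.2 kcal/mol at M06-2X/6-311+G(d,p), 25.5 kcal/mol at ωB97X-D/6-311+G(d,p) and 24.3 kcal/mol at ωB97M-V/def2-TZVP.

Continuum media come last. Going from the gas phase to the SMD (solvation model based on density) continuum model of toluene at B3LYP-D3(BJ)/def2-SVP, in electronic energy, moves the barrier, counted from the separated molecules, by 0.2 kcal/mol, which counts as about the same. Going from the gas phase to the SMD (solvation model based on density) continuum model of acetonitrile at B3LYP-D3(BJ)/def2-SVP, in electronic energy, moves the barrier, counted from the separated molecules, by 0.9 kcal/mol, which counts as about the same.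

The step leads on to its product. Its path has a reaction energy of -25.9 kcal/mol in electronic energy between the minima at the two ends of the path at ωB97M-V/def2-TZVP//B3LYP-D3(BJ)/def2-SVP in the gas phase. The step also has a reaction energy of -32.5 kcal/mol in electronic energy between the separate, relaxed molecules of the two sides at ωB97M-V/def2-TZVP//B3LYP-D3(BJ)/def2-SVP in the gas phase. The blind forecast of -21.0 kcal/mol for the reaction energy in electronic energy between the separate, relaxed molecules of the two sides at ωB97M-V/def2-TZVP//B3LYP-D3(BJ)/def2-SVP in the gas phase was 11.5 kcal/mol too high.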